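The question is which bonds change in the step `C[C:7](=[N+:1]=[CH-:9])[CH2:6][CH2:5]C>>C[C:7](/[N:1]=[CH:9]\[CH2:5]C)=[CH2:6]` and how its barrier is to be stated. The reacting atoms of `[CH-:9]=[N+:1]=[C:7](C)[CH2:6][CH2:5]C` begin with a chain of carbon, nitrogen and carbon linked by cumulated double bonds: C7, N1 and C9. C9 at one end bears a single hydrogen and the formal negative charge, N1 in the middle bears the formal positive charge and no further group, and C7 at the other end bears a methyl group and the methylene carbon C6. Next to C6 stands the methylene carbon C5, which carries the terminal methyl group of the propyl chain. A carbon-carbon bond forms, a carbon-carbon bond breaks, a carbon-carbon single bond becomes a double bond and a carbon-nitrogen double bond becomes a single bond: this step and the other members of its class, steps that start from one molecule, taken from a public data set and computed anew, share this pattern of bonds. In the steps of one class the same bonds change and the same ones share an atom; the members have at most 9 non-hydrogen atoms. C5 and C9 stand at the two ends of the chain C5, C6, C7, N1, C9. Between these ends C5-C9 forms, and C5-C6 breaks inside the propyl chain. C7-C6 rises to a double bond and C7-N1 drops to a single bond. New in the product `[CH2:6]=[C:7](C)/[N:1]=[CH:9]\[CH2:5]C` are the ethyl group on C9, made of C5 and its methyl group, and the terminal methylene C6 on C7; N1 now links C7 by a single bond to C9 by a double bond, and the formal charges are gone. The two barriers are taken from the minimum at the reactant end of the path; one level serves throughout, B3LYP-D3(BJ)/def2-SVP in the gas phase, for geometries and harmonic frequencies too; in this class one molecule passes through the saddle point. No vibration is ever at rest; what all of them keep at absolute zero is the zero-point energy, and its change enters the barrier. This step's barrier: 62.0 kcal/mol in electronic energy, 59.7 kcal/mol with zero-point energy; the correction is -2.3 kcal/mol. 35 steps counted for the class: a median correction of -2.0 kcal/mol, four in five between -2.3 kcal/mol and -0.6 kcal/mol; this step's correction lies at the lower end of that range. To estimate a further step of this class, take 2.0 kcal/mol off its electronic barrier and expect to be within 1.4 kcal/mol, as for at least four in five counted steps. Checked on this step itself: 60.0 kcal/mol from the rule, 59.7 kcal/mol from the calculation, a distance of 0.3 kcal/mol, inside the margin.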